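Which groups sit on or next to the reacting atoms? The step as drawn is `C[C:5]#[N+:1][S-:8].CO[C:9]1=[CH:7]CCCC1=O>>CO[C@:9]12C(=O)CCC[C@H:7]1[S:8][N:1]=[C:5]2C`.

The step drawn here, read from left to right, is a 1,3-dipolar cycloaddition of a nitrile sulfide to an alkene.

In the nitrile sulfide `C[C:5]#[N+:1][S-:8]`, a methyl group sits on C5, and N1 stands between C5 and S8, with the formal plus charge on N1 and the formal minus charge on S8. The alkene `CO[C:9]1=[CH:7]CCCC1=O` is a six-membered carbon ring that carries a ketone group. Its alkene carbon C9 bears a methoxy group and is bonded to the ketone carbon; its alkene carbon C7 bears one hydrogen and is bonded to a ring methylene group.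

What does the other side hold? The one product, `CO[C@:9]12C(=O)CCC[C@H:7]1[S:8][N:1]=[C:5]2C`, has two rings sharing one bond: the six-membered carbon ring and a new five-membered ring with one sulfur and one nitrogen, and it carries no formal charges. The new ring runs C9, C5, N1, S8, C7.

Which bonds are new, and which are gone? C5-C9 forms and S8-C7 forms. C9-C7 drops to a single bond. C5-N1, drawn triple on one side, is drawn double on the other. No pair of bonded atoms comes apart.

What stands at the new bonds? C9 now bears the methoxy group, the ketone carbon, C7 and C5. C7 bears its hydrogen, the methylene group, C9 and S8.

Electronic energies in the gas phase are used throughout; only the level of the energy changes: the geometries are those of B3LYP-D3(BJ)/def2-SVP; each reaction energy is taken between the separate, relaxed molecules of the two sides.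

At B3LYP-D3(BJ)/def2-SVP this step's reaction energy is -34.1 kcal/mol; at B3LYP-D3(BJ)/def2-TZVP it is -30.5 kcal/mol; that is a shift of +3.6 kcal/mol.

Over 792 counted steps of this class, the median shift is +3.6 kcal/mol, with eight of ten between +2.7 kcal/mol and +4.7 kcal/mol; among those counted, this step lies inside that span.

Given a further step of the class, the reaction energy at B3LYP-D3(BJ)/def2-TZVP is estimated as the one at B3LYP-D3(BJ)/def2-SVP plus 3.6 kcal/mol; the margin is 1.1 kcal/mol, that span's farthest reach from its median; such a margin covers the move from one level to the other and says nothing of the error left at the second.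

On this step -34.1 kcal/mol plus 3.6 kcal/mol gives -30.5 kcal/mol, which is the value computed at B3LYP-D3(BJ)/def2-TZVP to the tenth. On the same geometries the more reliable ωB97M-V/def2-TZVP gives this step a reaction energy of -42.1 kcal/mol.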